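`CC(C)(C)/[CH:2]=[CH:4]/[CH2:3][N:6]=[N+:8]=[N-:7]>>CC(C)(C)[C@@H:2]([CH:4]=[CH2:3])[N:7]=[N+:8]=[N-:6]`

`Fc1cccc(/[CH:2]=[CH:4]/[CH2:3][N:6]=[N+:8]=[N-:7])c1>>Fc1cccc([C@@H:2]([N:7]=[N+:8]=[N-:6])[CH:4]=[CH2:3])c1`

Read from left to right, both reactions drawn here are of one class: each is a [3,3]-sigmatropic shift of an allylic azide (Winstein rearrangement).

The single change between the two structures is the group on C2: a tert-butyl group in the tert-butyl member, a 3-fluorophenyl group in the 3-fluorophenyl member. Each reactant is an allylic azide. C2 and C4 share a double bond, and C3, a methylene carbon, links C4 to a chain of three nitrogens that runs N6, N8, N7, with N6 on carbon and N7 at the free end. In both reactions N7-C2 forms and N6-C3 breaks. C3-C4 rises to a double bond, and C4-C2 drops to a single bond. N8 stays the central nitrogen, and N6 becomes the free end of the chain. The varied group sits directly on C2, an atom that gains a bond to nitrogen. In the tert-butyl member, C2 is bound to a quaternary carbon carrying three methyl groups. In the 3-fluorophenyl member, C2 is bound to a carbon of a benzene ring whose fluorine stands meta to that attachment. Each product is again an allylic azide: C2 is now a stereocentre carrying one hydrogen, the azide, the varied group and a vinyl group made of C4 and C3, with C3 as the terminal methylene.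

Each structure is the one optimised in the gas phase, and the solvent model is laid on it by a single point; electronic energy and the level B3LYP-D3(BJ)/def2-SVP hold for every barrier here; the two barriers have one kind of zero: the reactant at its lowest located minimum; a gap is called only where it is larger than 1.0 kcal/mol.

In the gas phase the calculation gives 23.5 kcal/mol for the tert-butyl member and 25.5 kcal/mol for the 3-fluorophenyl member, a gap of 2.0 kcal/mol with the tert-butyl member as the lower.

The tert-butyl member's barrier stands at 22.0 kcal/mol and the 3-fluorophenyl member's at 23.4 kcal/mol in a conductor-like polarizable continuum model of acetonitrile: the tert-butyl member has the lower one, by 1.4 kcal/mol.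

The tert-butyl member's barrier moves by -1.5 kcal/mol from the gas phase to the conductor-like model of acetonitrile, the 3-fluorophenyl member's by -2.1 kcal/mol; with its sign, as the 3-fluorophenyl member's barrier less the tert-butyl member's, the gap reads +2.0 kcal/mol and then +1.4 kcal/mol: a move of 0.6 kcal/mol.

Among 106 counted pairs that 82 reactions of the class form, by size, the median move is 1.6 kcal/mol for a barrier and 1.3 kcal/mol for a gap, and eight gaps of ten move by 1.9 kcal/mol or less; the order that is called in the gas phase, in 92 pairs, stands in the conductor-like model of acetonitrile in 88, is turned round in none and is too close to call in 4; the count holds this pair too.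

Should a further pair of this class come up, take the gap in the gas phase as the estimate of the gap in the conductor-like model of acetonitrile, usually to within 1.9 kcal/mol; the barriers themselves move somewhat further: 1.6 kcal/mol in the median against 1.3 kcal/mol, less than twice as far; the 1.9 kcal/mol comes from the spread of the gaps' moves and holds nothing of the error of the continuum model.

Worked on this pair: a move of 0.6 kcal/mol, within the 1.9 kcal/mol that eight of ten keep; the pair's order holds: the tert-butyl member has the lower barrier in the gas phase and in the conductor-like model of acetonitrile.

How often such an estimate holds was counted on some computed cases of the class; for further cases it may hold less often.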